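On the ring of the reactant `O=C1CC(O)C1`, a ketone group and a hydroxyl group sit on opposite carbons, and the product as drawn is `C=C(O)CC=O`; with labels on the reacting atoms, the step is `C1[C:4](=[O:6])[CH2:5][CH:1]1[OH:9]>>C([C:4]([OH:6])=[CH2:5])[CH:1]=[O:9]`. The steps of one class all share one pattern of changing bonds between the same elements; in this step a hydrogen-oxygen bond forms, a carbon-carbon bond breaks, a hydrogen-oxygen bond breaks, a carbon-carbon single bond becomes a double bond, a carbon-oxygen single bond becomes a double bond and a carbon-oxygen double bond becomes a single bond; the members are steps that start from one molecule, taken from two public data sets and computed anew. In the steps of one class the same bonds change and the same ones share an atom; the members have at most 10 non-hydrogen atoms.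

The ring of the reactant has four carbon atoms. C4 bears the ketone oxygen O6 through a double bond, and C1 bears one hydrogen and the oxygen O9, which carries H9. C5 is a methylene bonded to C4 and C1. A second methylene, unlabelled, links the same two carbons, and C1 and C4 share no bond. Three single bonds are at stake at the reacting atoms. C1-C5 breaks, which opens the ring; O9-H9 breaks, and O6-H9 forms on the ketone oxygen. O9-C1 rises to a double bond, C4-C5 rises to a double bond, and C4-O6 drops to a single bond. At the saddle point the reacting atoms O6, C4, C5, C1, O9 and H9 form a ring of six atoms. The product is an open chain: C1 is now an aldehyde carbon, and C4 is an enol carbon bearing the new hydroxyl group and the terminal methylene C5.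

B3LYP-D3(BJ)/def2-SVP, gas phase, for energies, geometries and harmonic frequencies alike; in this class one molecule passes through the saddle point, and both barriers count from the minimum at the reactant end of the path. Zero-point energy is what a molecule's vibrations keep at absolute zero; a barrier takes in its change from starting point to saddle point. For this step the calculation gives 31.9 kcal/mol in electronic energy and 31.0 kcal/mol with zero-point energy: its correction is -0.9 kcal/mol. Over 31 counted steps of the class: a median correction of -3.7 kcal/mol, -4.4 kcal/mol to -2.2 kcal/mol for four in five; this step's correction lies over that range. With 3.7 kcal/mol taken off, the electronic barrier met the barrier with zero-point energy within 1.5 kcal/mol in at least four of five counted steps; the same serves for a further step of the class. 31.9 kcal/mol less 3.7 kcal/mol leaves 28.2 kcal/mol; computed: 31.0 kcal/mol; the gap, 2.8 kcal/mol, lies outside the margin.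

How often such an estimate holds was counted on some computed cases of the class; for further cases it may hold less often.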